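Start with the ring of six atoms in which the bonds change, and read it off the drawing: `C1C[C:7]([CH:1]=[CH2:3])=[CH:6]C1.c1coc([CH:8]=[S:4])n1>>c1coc([C@@H:8]2[CH2:3][CH:1]=[C:7]3CCC[C@H:6]3[S:4]2)n1`. As drawn, from left to right, this step is a hetero-Diels-Alder reaction of a diene with a thiocarbonyl compound. What do you have on the left? The molecule `[CH2:3]=[CH:1][C:7]1=[CH:6]CCC1` is a cyclopentene with a vinyl group on its ring carbon C7, and you walk its diene along C3, C1, C7 and C6, from the methylene end of the vinyl group to the ring carbon C6. Its partner `[S:4]=[CH:8]c1ncco1` is the thiocarbonyl compound, with the C8-S4 double bond as its reacting unit; C8 carries one hydrogen and an oxazole ring, attached through the ring carbon that stands between oxygen and nitrogen. And on the right? One molecule, `[CH:1]1=[C:7]2CCC[C@H:6]2[S:4][C@H:8](c2ncco2)[CH2:3]1`, in which a six-membered ring holding sulfur is fused to the five-membered carbon ring through C6 and C7. Which bonds are new? Two bonds form: C3-C8 joins the methylene end to the thiocarbonyl carbon, and C6-S4 joins the ring carbon to sulfur. Which bonds are gone? C8-S4 drops to a single bond, C3-C1 drops to a single bond and C7-C6 drops to a single bond, while C1-C7 rises to a double bond. What sits at the reacting atoms now? C6 and C8 are each drawn as a stereocentre with one hydrogen, and you find the oxazole ring on C8. Throughout this class two molecules become one; everything here is at B3LYP-D3(BJ)/def2-SVP in the gas phase, the geometries and harmonic frequencies too; both reaction energies are differences between the separate, relaxed molecules of the two sides, product side less reactant side. A correction of +4.1 kcal/mol leads from this step's reaction energy of -37.5 kcal/mol in electronic energy to -33.4 kcal/mol with zero-point energy. The correction is a change in zero-point energy, the energy that every vibration keeps even at absolute zero: where two molecules join, part of their translation and rotation turns into new vibrations, which add to the product side's zero-point energy. Whatever the class, over 30,156 computed steps in which two molecules become one, the largest with 28 non-hydrogen atoms, the median of the corrections is +4.5 kcal/mol and four in five fall between +3.4 kcal/mol and +5.6 kcal/mol; for a similar step of a class not counted here the rule by the count of molecules says: add 4.5 kcal/mol to its electronic reaction energy; margin 1.1 kcal/mol. That count is mostly of cycloadditions, though, and a whole class of any kind can lie outside its margin. In this one class 160 steps are counted: median correction +3.9 kcal/mol, four fifths of them between +3.1 kcal/mol and +4.7 kcal/mol; this step's own correction lies inside that range. On a further step of the class the estimate of the reaction energy with zero-point energy is its electronic reaction energy plus 3.9 kcal/mol, with a margin of 0.8 kcal/mol, that range's farthest reach from its median, which covers at least four in five of the counted steps; neither margin says how accurate a reaction energy is at this level: each measures the spread of the correction. For this step the estimate by the count of molecules is -33.0 kcal/mol, the computed value -33.4 kcal/mol: 0.4 kcal/mol away, inside the count's margin of 1.1 kcal/mol. The class's rule on this step: -37.5 kcal/mol plus 3.9 kcal/mol gives -33.6 kcal/mol, which lies 0.2 kcal/mol from the computed -33.4 kcal/mol, inside the class's margin of 0.8 kcal/mol; the nearer estimate is the class's.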